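Start with what lay in view: the drawing `c1ccc([C:5]#[N+:8][S-:7])cc1.C[C:2]1=[CH:3]C1>>C[C@@:2]12C[C@@H:3]1[C:5](c1ccccc1)=[N:8][S:7]2`, and with it the list of the bonds that change. Hidden from the forecaster were the numbers of the calculation, every energy, length and bond order among them. The step drawn here, read from left to right, is a 1,3-dipolar cycloaddition of a nitrile sulfide to an alkene. Partner A is `[S-:7][N+:8]#[C:5]c1ccccc1`, which bears C5, S7 and N8, and partner B is `C[C:2]1=[CH:3]C1`, which bears C2 and C3.

What can be read off the structures? C5 bears the phenyl group, C2 bears the methyl group, and C3 bears one hydrogen. The bonds C5-C3 and S7-C2 form, C3-C2 drops to a single bond, and C5-N8 drops from a triple to a double bond. The product is a five-membered ring fused to a three-membered ring.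

What then had to be estimated? The forecaster judged both partners reactive by nature. It expected a small electronic barrier. The forecaster reasoned that the free-energy barrier should come chiefly from the cost of bringing two molecules together. It reasoned that C5-C3 should form tightly because it joins two small atoms. The forecaster thought that S7-C2 should stay long because sulfur is big and tolerates a long forming bond. It expected a transition state with both bonds still extended. It argued that a low intrinsic barrier and a strongly exergonic ring closure should place that transition state early.

What must be settled first is the energy scale. Unless something else is named, barriers are counted from the separated molecules and given in free energy (harmonic, 1 atm), in the gas phase, at ωB97M-V/def2-TZVP//B3LYP-D3(BJ)/def2-SVP. Is the step downhill at all? The calculation credits the whole step with a reaction energy that comes to -59.2 kcal/mol between the separate, relaxed molecules of the two sides, in free energy (harmonic, 1 atm) at ωB97M-V/def2-TZVP//B3LYP-D3(BJ)/def2-SVP in the gas phase. How high is the climb on the way? The calculation gives a barrier of 18.5 kcal/mol above the separated molecules, in free energy (harmonic, 1 atm) at ωB97M-V/def2-TZVP//B3LYP-D3(BJ)/def2-SVP in the gas phase. The blind forecast of 15.0 kcal/mol for the barrier in free energy (harmonic, 1 atm) above the separated molecules at ωB97M-V/def2-TZVP//B3LYP-D3(BJ)/def2-SVP in the gas phase came out 3.5 kcal/mol too low.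

Does a true saddle point link the two sides? The optimised structure has a single imaginary frequency of 347i cm-1, and along the path the bonds change in one stage. How long are the forming bonds there? The structure holds C5-C3 at 2.34 Å at the transition state. The forecast of 2.30 Å for C5-C3 came out 0.04 Å too short, which counts as a hit. At the sulfur end the calculation places S7-C2 at 2.87 Å. The forecast of 2.60 Å for S7-C2 came out 0.27 Å too short. For scale, the product holds C5-C3 at 1.50 Å at the product end of the path and S7-C2 at 1.83 Å.

What has to be paid to reach that shape? The electronic distortion energy of partner B at B3LYP-D3(BJ)/def2-SVP in the gas phase, 5.3 kcal/mol, is smaller than that of partner A, 9.8 kcal/mol. How strongly do the distorted partners attract? Their contact is worth an electronic interaction energy of -13.2 kcal/mol between the two distorted partners at the transition state at B3LYP-D3(BJ)/def2-SVP in the gas phase. Which orbital pair lies closer in energy? The gap from the HOMO of partner B to the LUMO of partner A at B3LYP-D3(BJ)/def2-SVP, 4.6 eV, is smaller than the gap from the HOMO of partner A to the LUMO of partner B at B3LYP-D3(BJ)/def2-SVP, 6.2 eV.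

How much charge has moved, and how far have the bonds come? The charges are IAO charges and the bond orders are of Wiberg's kind, in the IAO basis, at B3LYP-D3(BJ)/def2-SVP. Partner A has given up 0.03 e of charge at the transition state, and partner B has taken up 0.03 e of charge at the transition state. The forming bonds appear as C5-C3 with a bond order of 0.21 at the transition state and S7-C2 with a bond order of 0.17. C5-C3 has covered 20% of the way to its product bond order, and S7-C2 has covered 18% of the way to its product bond order. On average the two forming bonds stand at 19% of their change in bond order. The blind forecast that the transition state would be early holds: the transition state is early.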